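`C[C@@H:1]([OH:6])[CH2:5][O:9][CH:3]=O`

Trust no barrier until it is clear which bonds it pays for. Six atoms carry all the change, and at the saddle point they form a ring: C1, O6, H6, C3, O9 and C5. The starting molecule is `C[C@@H:1]([OH:6])[CH2:5][O:9][CH:3]=O`. In it C1 bears a methyl group and the hydroxyl oxygen O6, which holds H6. C1 is also joined to the methylene carbon C5, C5 to the oxygen O9, and O9 to the formyl carbon C3.

What has to happen for this chain to fall into three pieces? The whole step is `C[C@@H:1]([OH:6])[CH2:5][O:9][CH:3]=O>>C[CH:1]=[O:6].[O:9]=[CH2:5].O=[CH2:3]`. The bond O6-H6 breaks, and C3-H6 forms. The bond C1-C5 breaks, which cuts the carbon chain. The bond O9-C3 breaks, which frees the formyl carbon from the ester oxygen. C1-O6 rises to a double bond, and C5-O9 rises to a double bond as well. The fragments are `C[CH:1]=[O:6]` from the C1 end, `C=O` from C5 and O9, and a second `C=O` from C3 with the hydrogen it has taken over. Three bonds are given up and one new bond is made, all in the same step.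

How high is the climb to such a saddle point? Before any figure can be read, its conventions must be fixed: the level is B3LYP-D3(BJ)/def2-SVP in the gas phase and the energies are given in electronic energy, unless something else is named; a barrier is counted from the minimum at the reactant end of the path. On its own geometries the calculation gives an 88.3 kcal/mol barrier in electronic energy above the minimum at the reactant end of the path at B3LYP-D3(BJ)/def2-SVP in the gas phase. And where do the three fragments lie against the starting molecule? The calculation gives a reaction energy of 44.1 kcal/mol in electronic energy between the minima at the two ends of the path at B3LYP-D3(BJ)/def2-SVP in the gas phase.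

A sceptic now asks how firmly that barrier is tied to the method that produced it. What does the dispersion term alone contribute? The same functional taken bare gives an 89.2 kcal/mol barrier in electronic energy above the minimum at the reactant end of the path at B3LYP/def2-SVP//B3LYP-D3(BJ)/def2-SVP in the gas phase. Set against the geometry's own level, at B3LYP-D3(BJ)/def2-SVP, in electronic energy, the D3(BJ) dispersion term moves the barrier, counted from the minimum at the reactant end of the path, by 0.9 kcal/mol, which counts as about the same. For the fragments this bare functional gives a reaction energy of 41.6 kcal/mol in electronic energy between the minima at the two ends of the path at B3LYP/def2-SVP//B3LYP-D3(BJ)/def2-SVP in the gas phase.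

What does another functional with another basis set say of the same saddle point? The calculation gives a 100.5 kcal/mol barrier in electronic energy above the minimum at the reactant end of the path at M06-2X/def2-TZVP//B3LYP-D3(BJ)/def2-SVP in the gas phase. As the calculation has it, going from B3LYP-D3(BJ)/def2-SVP to M06-2X/def2-TZVP//B3LYP-D3(BJ)/def2-SVP, in electronic energy in the gas phase, raises the barrier, counted from the minimum at the reactant end of the path, by 12.2 kcal/mol. The fragments come with a reaction energy of 50.2 kcal/mol in electronic energy between the minima at the two ends of the path at M06-2X/def2-TZVP//B3LYP-D3(BJ)/def2-SVP in the gas phase.

One further functional remains, with that same basis set. How far does its barrier stand from the starting figure? Here the calculation gives a 99.8 kcal/mol barrier in electronic energy above the minimum at the reactant end of the path at ωB97M-V/def2-TZVP//B3LYP-D3(BJ)/def2-SVP in the gas phase, and for the fragments a reaction energy of 46.7 kcal/mol in electronic energy between the minima at the two ends of the path at ωB97M-V/def2-TZVP//B3LYP-D3(BJ)/def2-SVP in the gas phase. By the calculation, going from B3LYP-D3(BJ)/def2-SVP to ωB97M-V/def2-TZVP//B3LYP-D3(BJ)/def2-SVP, in electronic energy in the gas phase, raises the barrier, counted from the minimum at the reactant end of the path, by 11.5 kcal/mol.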